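Which bonds change, between which atoms, in the step `O=[C:4]1[C:8](=[O:9])[O:3][C:7](C(F)(F)F)=[C:5]1C1CC1>>[O+:9]#[C-:8].O=[C:4]=[C:5](C1CC1)[C:7](C(F)(F)F)=[O:3]`, and what barrier does it have? The step drawn here, read from left to right, is a loss of carbon monoxide from a furan-2,3-dione to an alpha-oxoketene.

O3-C8 and C8-C4 have to break, and no bond forms between atoms that are apart in the reactant. Those two breaks cut the carbon C8 and its oxygen O9 out of a ring. That ring, in the reactant `[O:9]=[C:8]1[O:3][C:7](C(F)(F)F)=[C:5](C2CC2)[C:4]1=O`, has five members, four carbons and one oxygen: C4, C8, O3, C7 and C5 in turn, with C5 joined back to C4. C4 and C8 are neighbouring carbonyl carbons: C4 bears an oxygen outside the ring by a double bond, and C8 bears O9 by a double bond. C8 also holds the ring oxygen O3, which is joined on its other side to C7. C7 and C5 share the one carbon-carbon double bond of the ring. C7 bears a trifluoromethyl group, and C5 bears a cyclopropyl group, a ring of three carbons; the bonds to these two groups stay intact.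

Four further bonds change order. O3-C7 rises to a double bond, C4-C5 rises to a double bond, C8-O9 rises to a triple bond, and C5-C7 drops to a single bond. C8 and O9 leave as `[C-:8]#[O+:9]`, with a formal negative charge on C8 and a formal positive charge on O9. The remaining atoms make up the open chain `O=[C:4]=[C:5]([C:7](=[O:3])C(F)(F)F)C1CC1`: C4 now bears two double bonds, one to its oxygen and one to C5, and C7 is a ketone carbon with O3 as its oxygen.

Gas phase, electronic energies, barriers from the reactant at its lowest located minimum; the geometries come from B3LYP-D3(BJ)/def2-SVP. At B3LYP-D3(BJ)/def2-SVP this step's barrier is 29.2 kcal/mol, at ωB97M-V/def2-TZVP 28.5 kcal/mol: a move by -0.7 kcal/mol. Of its class 219 steps are computed alike: for them that move has a median of -0.5 kcal/mol, and eight of ten lie between -2.4 kcal/mol and +0.3 kcal/mol: this step lies inside that span. A small median move, -0.5 kcal/mol: on a next step of this class computed alike allow for 1.9 kcal/mol around the barrier at B3LYP-D3(BJ)/def2-SVP with the median added: so near the sum came to the barrier at ωB97M-V/def2-TZVP in eight of ten or more of these steps. On this step itself 29.2 kcal/mol with the median added gives 28.7 kcal/mol, 0.2 kcal/mol from the 28.5 kcal/mol at ωB97M-V/def2-TZVP: within that allowance.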